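`N/[CH:5]=[CH:4]\N.[H]/[N:2]=[N:6]/[C-:3]=[NH2+]`

Nothing about this reaction is taken on trust here; each claim waits for its number. The ring in which the bonds change has five atoms: C3, N6 and N2 from one molecule, C4 and C5 from the other. The two-carbon molecule is `N/[CH:5]=[CH:4]\N`, an alkene with an amino group on each of its carbons. Its partner is `[H]/[N:2]=[N:6]/[C-:3]=[NH2+]`, a chain in which C3 bears a formal negative charge and is joined on one side to N6 and on the other to a positively charged nitrogen group, while N2 at the other end of the chain carries one hydrogen. The product is `N[C:3]1=[N:6][NH:2][CH:4](N)[CH:5]1N`, a five-membered ring with three amino groups, on C3, C4 and C5.

What has to happen can be read off these drawings. C5-C3 forms and C4-N2 forms, and with these two new bonds the ring is closed. C4-C5, drawn double in the alkene, drops to a single bond. N2-N6, drawn double in the chain, drops to a single bond as well, as does the bond from C3 to the positively charged nitrogen group, while C3-N6 rises to a double bond.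

What the drawings leave open is a list of questions. How high is the barrier? Where on the path does the transition state lie? Do the two new bonds change together, or one after the other? Does anything interrupt the path between the two ends?

Before any number can be weighed, its meaning has to be fixed. On energies, barriers are counted from the complex of the two partners; unless something else is named they are given in electronic energy, in the gas phase, at B3LYP-D3(BJ)/def2-SVP. On the rest, the charges are IAO charges and the bond orders are of Wiberg's kind, in the IAO basis.

The place to start is the reactant end of the path, and the things to look at are the two gaps that must close, carbon to carbon and carbon to nitrogen. The calculation gives a clear statement of where the atoms stand: at 1% of the stretch of the path in which the bonds change the electronic energy at B3LYP-D3(BJ)/def2-SVP in the gas phase is 10.9 kcal/mol above the complex of the two partners, with C5-C3 at 2.69 Å (bond order 0.07), C4-N2 at 2.79 Å (0.04).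

The next thing to know is the top of the path. The calculation finds that the transition state lies at 30% of the stretch of the path in which the bonds change. For the molecule there it finds that at 30% of the stretch of the path in which the bonds change the electronic energy at B3LYP-D3(BJ)/def2-SVP in the gas phase is 13.9 kcal/mol above the complex of the two partners, with C5-C3 at 2.24 Å (bond order 0.29), C4-N2 at 2.53 Å (0.14). How is this position to be judged? Judged by how far the bond changes have come, the transition state is early. The climb itself comes out as a barrier of 13.9 kcal/mol in electronic energy above the complex of the two partners at B3LYP-D3(BJ)/def2-SVP in the gas phase. A sceptic asks whether a second method tells another tale, and on the same geometries it gives a barrier of 12.9 kcal/mol in electronic energy above the complex of the two partners at ωB97M-V/def2-TZVP//B3LYP-D3(BJ)/def2-SVP in the gas phase.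

Beyond the top, the two closing contacts are again what to watch, together with the energy. On the product side the calculation finds that at 75% of the stretch of the path in which the bonds change the electronic energy at B3LYP-D3(BJ)/def2-SVP in the gas phase is -12.6 kcal/mol above the complex of the two partners, with C5-C3 at 1.63 Å (bond order 0.88), C4-N2 at 2.04 Å (0.60).

Is there a resting place anywhere between the ends? By the calculation, the path runs in one stage.

The question of sequence remains, and it needs a mark for each bond. For the carbon-carbon bond, C5-C3 is half changed at 44% of the stretch of the path in which the bonds change. For the carbon-nitrogen bond, C4-N2 is half changed at 64% of that stretch. As for the sequence, along the path C4-N2 lags behind C5-C3.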